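In `CC(=O)[C:8]1=[C:4](C)[N:1](C)[C:5](=[O:9])[C:10]1=[O:7]` and `C[C:4]1=[C:8](Cl)[C:10](=O)[C:5](=[O:9])[N:1]1C`, one five-membered ring holds N1, C4, C8, C10 and C5. N1 and C4 each carry a methyl group, and C5 and C10 are carbonyl carbons. The bonds that break are N1-C5 and C5-C10, and C5 leaves with O9 as carbon monoxide. In the same step N1-C4 rises to a double bond, C10-C8 rises to a double bond, C5-O9 rises to a triple bond and C8-C4 drops to a single bond.

Where does the two structures' one difference sit? It sits on C8: the acetyl member carries an acetyl group there, the chloro member a chlorine atom. C8 is itself a reacting atom and stands next to C10, one end of the breaking C5-C10 bond.

What should that group do to the barrier? The forecaster reasoned that the ketene end at C8 would carry a carbanion-like build-up of electron density. An acetyl group there should spread that density, already at the transition state. The forecaster thought a chlorine atom would give only a weak interaction with the ketene. The forecaster assumed that both groups would affect the reactants in a roughly comparable way. The forecaster concluded that the acetyl member would have the lower barrier, and it guessed a size for the gap.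

Energies are given in electronic energy at ωB97M-V/def2-TZVP//B3LYP-D3(BJ)/def2-SVP in the gas phase, unless something else is named, and a barrier is counted from the reactant at its lowest located minimum. The blind forecast that the acetyl member would have the lower barrier holds: the barrier in electronic energy above the reactant at its lowest located minimum at ωB97M-V/def2-TZVP//B3LYP-D3(BJ)/def2-SVP in the gas phase for the chloro member, 48.5 kcal/mol, is higher than that for the acetyl member, 46.1 kcal/mol. On the size of the gap, the blind forecast of 2.0 kcal/mol for the gap by which the acetyl member would lie below the other, both barriers taken in electronic energy above the reactant at its lowest located minimum at ωB97M-V/def2-TZVP//B3LYP-D3(BJ)/def2-SVP in the gas phase, came out 0.4 kcal/mol too small, which counts as a hit. From one member to the other, the barrier in electronic energy above the reactant at its lowest located minimum at ωB97M-V/def2-TZVP//B3LYP-D3(BJ)/def2-SVP in the gas phase of the chloro member lies 2.4 kcal/mol above that of the acetyl member.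

What do the two saddle points look like? The question goes to C5-C10, the breaking bond at the atom next to C8, and then to N1-C5. Bond orders are Wiberg bond orders in the IAO basis, at B3LYP-D3(BJ)/def2-SVP. The two members are about the same in the N1-C5 distance, the C5-C10 distance, the mean share of their change in bond order that the two breaking bonds have made and the synchronicity, all at the transition state. Along the path, the transition state is late in both members.

Where does the step end? It ends at carbon monoxide and the open-chain ketenes `C/N=C(\C)C(=C=O)C(C)=O` and `C/N=C(\C)C(Cl)=C=O`. For the step as a whole, the reaction energy in electronic energy between the separate, relaxed molecules of the two sides at ωB97M-V/def2-TZVP//B3LYP-D3(BJ)/def2-SVP in the gas phase for the chloro member, 37.7 kcal/mol, is higher than that for the acetyl member, 34.0 kcal/mol.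

What do the barriers look like on the geometry's own terms? The barrier in electronic energy above the reactant at its lowest located minimum at B3LYP-D3(BJ)/def2-SVP in the gas phase for the acetyl member, 50.4 kcal/mol, and that for the chloro member, 51.1 kcal/mol, are about the same.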